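I start with the drawing. `c1ccc(/N=N/[CH:5]=[CH:4]/[N:9]2[CH2:3][CH2:2][N:1]([c:7]3nccc[cH:6]3)[CH2:10][CH2:8]2)cc1` I begin at the benzene ring at the far end. It carries an azo link. That link runs into the alkene C5-C4. C4 holds N9, and N9 sits in a piperazine ring. I walk round that ring: N9, C3, C2, N1, C10, C8, and back to N9. At N1 I find a pyridine ring, attached through C7. C7 stands beside the pyridine nitrogen. The moving part is the chain C3-C2-N1-C10-C8-N9. Every atom in it belongs to the piperazine ring. The step is a piperazine ring moving out of its chair. The alkene and the pyridine ring lie outside the moving chain, and they ride on its nitrogens. I take my numbers from one place. Behind both geometries and energies stands a neural network potential named OrbMol v2. Now I ask what the drawing leaves open. Where does the ring go when it leaves its first shape? How does the alkene lie against N9 at the top of the path? How does the pyridine ring lie against N1 at that point? What does the climb cost, and where does it end? I take the shapes first. A chair lies at the start and a boat-like form at the end. At the saddle point the twist about C4-N9 (zero when flat) comes to about 0°. The twist about N1-C7 (zero when flat) measures about 0° in the transition state. I check the pedigree of my source. The potential stands in for ωB97M-V with def2-TZVPD. I turn to the energies now. The zero is the starting minimum, with gas-phase electronic energy, except where stated. I read a barrier of 7.7 kcal/mol in electronic energy for the climb out of the chair. A single starting conformer lies behind the barrier. I look at the far side of the path. The step ends 1.3 kcal/mol above its start in electronic energy. I also note 6.4 kcal/mol in electronic energy for the reverse step. I add 7.5 kcal/mol as the free energy of activation at 298 K (low modes treated after Grimme) to the tally. In free energy at 298 K the end lies at -0.2 kcal/mol against the start. Other ways out of this chair, and the other chair, were not computed.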